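I begin with the drawing: `N#Cc1ccc([C:10]2=[CH:3][CH:5]=[CH:8][CH2:4][S:9](=O)(=O)[CH2:6]2)cc1>>N#Cc1ccc([C:10](/[CH:3]=[CH:5]\[CH:8]=[CH2:4])=[CH2:6])cc1.O=[S:9]=O`. S9 carries two oxygens and sits between two methylene carbons, C4 and C6. C6 is bonded to C10. C10 carries the aryl ring, and that ring has a cyano group para to C10. C4 is bonded to C8. I count the ring atoms: C10, C3, C5, C8, C4, S9, C6. That makes seven. C3-C10 is drawn double, C8-C5 is drawn double, and C5-C3 is drawn single between them.

As drawn, from left to right, this step is a cheletropic loss of sulfur dioxide from a 2,7-dihydrothiepine 1,1-dioxide to a hexa-1,3,5-triene whose middle double bond is cis along the chain.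

Now I follow the bonds. C4-S9 breaks. C6-S9 breaks. C4 and C6 end up as methylene ends of the chain. C4-C8 rises to a double bond. C10-C6 rises to a double bond. C5-C3 rises to a double bond. C8-C5 drops to a single bond. C3-C10 drops to a single bond. I commit to that bond picture.

How high should the barrier be, judging from the structures alone? The forecaster reasoned that the sulfur would need little reorganization on leaving. It reasoned that the floppy ring would allow the rotation of the departing fragment at little cost. The forecaster expected the aryl group on C10 to lower the barrier a little.

And where should the reaction end? The forecaster judged the bonds lost and gained to be roughly neutral to slightly uphill. It expected the opening of the ring and the extended conjugation to tip the electronic energy slightly downhill.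

Now I need real energies. One convention comes before them: unless something else is named, an energy here is an electronic energy at ωB97M-V/def2-TZVP on geometries from B3LYP-D3(BJ)/def2-SVP in the gas phase, and a barrier is counted from the reactant at its lowest located minimum.

The calculation gives the step a barrier of 38.1 kcal/mol in electronic energy above the reactant at its lowest located minimum at ωB97M-V/def2-TZVP//B3LYP-D3(BJ)/def2-SVP in the gas phase. The blind forecast of 29.0 kcal/mol for the barrier in electronic energy above the reactant at its lowest located minimum at ωB97M-V/def2-TZVP//B3LYP-D3(BJ)/def2-SVP in the gas phase came out 9.1 kcal/mol too low.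

I start from that bare electronic energy and go on one kind at a time. With zero-point energy included, I have a barrier of 35.4 kcal/mol in electronic energy with zero-point energy above the reactant at its lowest located minimum at ωB97M-V/def2-TZVP//B3LYP-D3(BJ)/def2-SVP in the gas phase. Enthalpy is next, and I write down a barrier of 36.0 kcal/mol in enthalpy above the reactant at its lowest located minimum at ωB97M-V/def2-TZVP//B3LYP-D3(BJ)/def2-SVP in the gas phase.

The free energy of activation is the difference in free energy between the saddle point and the reactant. For this step I land on a barrier of 34.1 kcal/mol in free energy (harmonic, 1 atm) above the reactant at its lowest located minimum at ωB97M-V/def2-TZVP//B3LYP-D3(BJ)/def2-SVP in the gas phase. I turn to the low modes. Their treatment leaves me with a barrier of 34.4 kcal/mol in free energy (low modes after Grimme, 1 atm) above the reactant at its lowest located minimum at ωB97M-V/def2-TZVP//B3LYP-D3(BJ)/def2-SVP in the gas phase. The standard state comes last. The harmonic treatment gives a barrier of 34.1 kcal/mol in free energy (harmonic, 1 M) above the reactant at its lowest located minimum at ωB97M-V/def2-TZVP//B3LYP-D3(BJ)/def2-SVP in the gas phase. The low-mode treatment gives a barrier of 34.4 kcal/mol in free energy (low modes after Grimme, 1 M) above the reactant at its lowest located minimum at ωB97M-V/def2-TZVP//B3LYP-D3(BJ)/def2-SVP in the gas phase.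

I move on to where the step leads. The path ends with a reaction energy of 21.9 kcal/mol in electronic energy between the minima at the two ends of the path at ωB97M-V/def2-TZVP//B3LYP-D3(BJ)/def2-SVP in the gas phase. The geometry level itself gives a reaction energy of 12.3 kcal/mol in electronic energy between the minima at the two ends of the path at B3LYP-D3(BJ)/def2-SVP in the gas phase. I also note a reaction energy of 23.0 kcal/mol in electronic energy between the separate, relaxed molecules of the two sides at ωB97M-V/def2-TZVP//B3LYP-D3(BJ)/def2-SVP in the gas phase. The blind forecast of -2.0 kcal/mol for the reaction energy in electronic energy between the separate, relaxed molecules of the two sides at ωB97M-V/def2-TZVP//B3LYP-D3(BJ)/def2-SVP in the gas phase came out 25.0 kcal/mol too low.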